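`C[C:5]#[N+:9][CH2-:7].CS[C:8]#[CH:6]>>CS[C:8]1=[CH:6][C:5](C)=[N:9][CH2:7]1`

`C[C:5]#[N+:9][CH2-:7].O=[N+]([O-])c1ccc([C:8]#[CH:6])cc1>>C[C:5]1=[N:9][CH2:7][C:8](c2ccc([N+](=O)[O-])cc2)=[CH:6]1`

The two reactions shown share their class: either one, taken from left to right as drawn, is a 1,3-dipolar cycloaddition of a nitrile ylide to an alkyne.

Same in both: the nitrile ylide on the left, the atom labels, and the ring on the right. Each left-hand side holds two separate molecules. One is the nitrile ylide, a chain of C5, N9 and C7, with a methyl group on C5, a formal plus charge on N9 and a formal minus charge on C7, a methylene end. The other is an alkyne, with a hydrogen on C6 and the varied group on C8. Each right-hand side is one molecule with a five-membered ring and no formal charges in that ring. The ring holds C5, C6, C8, C7 and N9 in that sequence.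

The right-hand side has two new bonds, C5-C6 and C7-C8, in both reactions. No bond of the left-hand side is gone. C6-C8 is triple on the left and double on the right, and the triple bond from C5 to nitrogen is drawn double on the right.

The one change between the members is the group on C8, an atom whose bonds change. In the methylthio member, the sulfur of the methylthio group is bonded directly to C8 on each side. In the 4-nitrophenyl member, a carbon of the phenyl ring is bonded directly to C8 on each side, and the nitro group stands at the ring position opposite that carbon, further off from the atoms whose bonds change.

One definition serves both members: right-hand side less left-hand side, taken between the separate, relaxed molecules of the two sides; lower means further towards the negative; at 1.0 kcal/mol or less apart, two reaction energies are too close to call; the level B3LYP-D3(BJ)/def2-SVP and the gas phase are common to the four reaction energies; reactants and products keep the structures optimised at B3LYP-D3(BJ)/def2-SVP, where their harmonic frequencies are computed as well; each free energy is that of ideal gases at 1 atm and 298.15 K; where two molecules become one, the free motion of two is traded for vibration in one, and the entropy so lost puts the reaction energy in free energy above the electronic one.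

Taken in electronic energy, the reaction energy is -97.4 kcal/mol in the methylthio member's case and -95.0 kcal/mol in the 4-nitrophenyl member's, so that the methylthio member lies 2.4 kcal/mol lower.

In free energy, -77.8 kcal/mol is computed as the reaction energy of the methylthio member, -76.4 kcal/mol as that of the 4-nitrophenyl member; the difference comes to 1.4 kcal/mol, and the lower value belongs to the methylthio member.

Subtracting the methylthio member's reaction energy from the 4-nitrophenyl member's gives the energy of a formal exchange: the 4-nitrophenyl member's reaction forwards, the methylthio member's backwards.

The step from electronic energy to free energy changes the reaction energy of the methylthio member by +19.6 kcal/mol and that of the 4-nitrophenyl member by +18.6 kcal/mol; the difference was +2.4 kcal/mol and becomes +1.4 kcal/mol: a change of 1.0 kcal/mol.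

For 330 counted pairs from 305 reactions of the class, a pair's difference changes by a median of 0.4 kcal/mol, against 19.2 kcal/mol for a reaction energy alone, both as sizes; in eight pairs out of ten the change is 0.8 kcal/mol or less; of 193 pairs with a lower member in electronic energy, that member is still the lower in free energy in 169, the other one in none, and the call is too close in 24; the pairs counted for the class include this pair.

Looking ahead to the next pair of this class, take the difference in free energy to be its value in electronic energy: within 0.8 kcal/mol of that value eight times out of ten; in 169 of the 193 ranked pairs the lower member stays the same; single reaction energies are shifted at least twice as much, 19.2 kcal/mol against 0.4 kcal/mol in the median; the accuracy of the harmonic treatment is not what these counts test.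

This pair's own difference changes by 1.0 kcal/mol between the two settings, outside the rule's 0.8 kcal/mol; the ranking is the same both times: the methylthio member lies lower in electronic energy and in free energy.

How often such an estimate holds was counted on some computed cases of the class; for further cases it may hold less often.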